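A: In `C[C@@H:1]1[O:7][CH:2]=[N:4][CH2:6]1>>C[CH2:1]/[CH:6]=[N:4]\[CH:2]=[O:7]`, C1 carries the methyl group and is bonded to O7 and C6 in a five-membered ring. C6 is the ring's methylene carbon, and it is bonded to N4. C2 bears one hydrogen and stands between O7 and N4.

B: Which bonds have to change?

A: C1-O7 breaks and the ring opens. C6-H6 breaks and C1-H6 forms, which carries H6 across to the carbon bearing the methyl group. C6-N4 rises to a double bond, N4-C2 drops to a single bond, and C2-O7 rises to a double bond. C1 ends as the methylene carbon of an ethyl group on C6, and C2 ends as the carbonyl carbon on N4.

B: Where was the saddle point located?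

A: The saddle point and the minima on both sides were optimised at B3LYP-D3(BJ)/def2-SVP, and at the saddle point the reacting atoms form a ring of six atoms. The levels M06-2X/def2-TZVP and ωB97M-V/def2-TZVP are single points on those geometries.

B: Then two questions are open. How high is the barrier to this ring opening at each level? And how far does the number differ from one level to another?

A: Energies are given in electronic energy at B3LYP-D3(BJ)/def2-SVP in the gas phase, unless something else is named, and a barrier is counted from the minimum at the reactant end of the path.

B: Take M06-2X/def2-TZVP to begin with. What happens to the barrier there?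

A: In the calculation, going from B3LYP-D3(BJ)/def2-SVP to M06-2X/def2-TZVP//B3LYP-D3(BJ)/def2-SVP, in electronic energy in the gas phase, raises the barrier, counted from the minimum at the reactant end of the path, by 5.0 kcal/mol.

B: And with ωB97M-V/def2-TZVP?

A: Computed the same way, going from B3LYP-D3(BJ)/def2-SVP to ωB97M-V/def2-TZVP//B3LYP-D3(BJ)/def2-SVP, in electronic energy in the gas phase, raises the barrier, counted from the minimum at the reactant end of the path, by 3.9 kcal/mol.

B: Those are shifts. What are the barriers themselves, level by level?

A: On the geometries optimised at B3LYP-D3(BJ)/def2-SVP, the saddle point's and those of the minima on both sides, the barrier in electronic energy above the minimum at the reactant end of the path in the gas phase comes to 61.1 kcal/mol at B3LYP-D3(BJ)/def2-SVP, 66.1 kcal/mol at M06-2X/def2-TZVP and 65.0 kcal/mol at ωB97M-V/def2-TZVP.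

B: Now the two ends of the path. What separates `C[C@H]1CN=CO1` from `CC/C=N\C=O`?

A: The calculation has a reaction energy of 3.4 kcal/mol in electronic energy between the minima at the two ends of the path at B3LYP-D3(BJ)/def2-SVP in the gas phase. Next comes a reaction energy of 7.5 kcal/mol in electronic energy between the minima at the two ends of the path at M06-2X/def2-TZVP//B3LYP-D3(BJ)/def2-SVP in the gas phase. The third figure is a reaction energy of 6.9 kcal/mol in electronic energy between the minima at the two ends of the path at ωB97M-V/def2-TZVP//B3LYP-D3(BJ)/def2-SVP in the gas phase.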